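The groups at the reacting atoms can be read from the drawing: `Fc1cccc([C:6]([CH:3]=[C:5]=[O:10])=[O:2])c1.CO[C:9]#[CH:4]>>CO[c:9]1[o:2][c:6](-c2cccc(F)c2)[cH:3][c:5](=[O:10])[cH:4]1`.

The step drawn here, read from left to right, is a [4+2] cycloaddition of an alpha-oxoketene with an alkyne to a 4H-pyran-4-one.

What does the alpha-oxoketene bring? Its reacting chain has four atoms: O2, C6, C3 and C5. O2 is the carbonyl oxygen, doubly bonded to C6. C6 also carries an aryl ring, a phenyl ring with a fluorine meta to the point of attachment. C3 bears one hydrogen and stands between C6 and C5. C5 is the ketene carbon, doubly bonded to C3 on one side and to O10 on the other.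

What does the alkyne bring? Its two reacting atoms are C9 and C4, joined by a triple bond. C9 carries a methoxy group through that group's oxygen, and C4 is the terminal carbon with one hydrogen.

Which atoms of the two molecules meet? O2 meets C9, and C5 meets C4. Two bonds form: O2-C9 and C5-C4.

Which bonds inside the two molecules change as drawn? O2-C6 drops to a single bond, C3-C5 drops to a single bond, and C6-C3 rises to a double bond. The triple bond C9-C4 becomes a double bond.

What is new in the product? A six-membered ring of O2, C6, C3, C5, C4 and C9 closes. O2 is now the ring oxygen, bonded to C6, which bears the aryl ring, and to C9, which bears the methoxy group. C5 bears O10 as the ring carbonyl, and C3 and C4 each bear one hydrogen.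

On geometries from B3LYP-D3(BJ)/def2-SVP throughout: electronic energies in the gas phase, with barriers from the separated molecules.

The barrier of this step: 2.8 kcal/mol at B3LYP-D3(BJ)/def2-SVP; 9.2 kcal/mol at ωB97M-V/def2-TZVP; the move, +6.4 kcal/mol. The class's own record, 47 steps computed alike: a median move of +7.3 kcal/mol, eight of ten from +6.1 kcal/mol to +8.3 kcal/mol: this step lies inside that span. For a next step of this class computed alike: add the class's median to the barrier at B3LYP-D3(BJ)/def2-SVP and allow for 1.2 kcal/mol: so near the sum came to the barrier at ωB97M-V/def2-TZVP in eight of ten or more of these steps. This step's own sum, 10.1 kcal/mol, misses its barrier at ωB97M-V/def2-TZVP by 0.9 kcal/mol: within the allowance.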